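`CCOC(=O)c1ccc(-[c:5]2[n:3][s:2][c:1](=O)[o:4]2)cc1`

The question: which bonds change when the ring compound drawn here gives up carbon dioxide, and what barrier does that step carry?

C5 carries a benzene ring, and that benzene ring bears an ethyl ester group para to C5. C1 carries a carbonyl oxygen outside the ring. N3 and S2 carry no substituent. The reaction as drawn is `CCOC(=O)c1ccc(-[c:5]2[n:3][s:2][c:1](=O)[o:4]2)cc1>>CCOC(=O)c1ccc([C:5]#[N+:3][S-:2])cc1.O=[C:1]=[O:4]`. As drawn, from left to right, this step is a loss of carbon dioxide from a 1,3,4-oxathiazol-2-one to a nitrile sulfide.

The reactant `CCOC(=O)c1ccc(-[c:5]2[n:3][s:2][c:1](=O)[o:4]2)cc1` is a neutral molecule with no formal charge on any atom. Its heterocycle is a five-membered ring. Read around that ring, the atoms run C5, N3, S2, C1, O4, and O4 closes the ring back to C5. C5 thus bears nitrogen, oxygen and the benzene ring, while C1 bears sulfur, oxygen and the carbonyl oxygen. O4 stands between the two carbons, and N3 and S2 stand side by side on the other arc of the ring.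

Two bonds break, one on each side of O4 and S2. C5-O4 breaks, and S2-C1 breaks. The ring is open at both places, and the one reactant molecule becomes two product molecules. C1, O4 and the carbonyl oxygen make up carbon dioxide, where C1-O4 rises to a double bond and C1 bears two oxygens and nothing else. In the other product, C5-N3 rises to a triple bond, and S2 is the terminal atom on N3. N3 bears a formal positive charge and S2 a formal negative charge. The benzene ring and the ethyl ester group stay as drawn, and neither holds a bond that changes.

Both barriers count from the reactant at its lowest located minimum, at B3LYP-D3(BJ)/def2-SVP, with geometries and harmonic frequencies of that level, as an ideal gas at 298.15 K and 1 atm; in this class one molecule passes through the saddle point. A Gibbs free energy of activation adds to the electronic barrier the changes in zero-point energy, thermal enthalpy and, times minus the temperature, entropy. 34.2 kcal/mol in electronic energy, 30.9 kcal/mol in free energy: a correction of -3.3 kcal/mol. One molecule keeps its translation and nearly all its rotation: the entropy term alone comes to -1.7 kcal/mol. Over 197 counted reactions of the class: a median of -3.4 kcal/mol, -4.0 kcal/mol to -2.9 kcal/mol for four in five; here it lies inside that range. For a further reaction of the class: its electronic barrier less 3.4 kcal/mol, margin 0.6 kcal/mol: enough in at least four of five counted reactions. What the median correction gives here, 30.8 kcal/mol, misses the computed 30.9 kcal/mol by 0.1 kcal/mol: inside the margin. B3LYP-D3(BJ)/def2-SVP puts this step's electronic barrier too low: on the same geometries ωB97M-V/def2-TZVP gives 42.2 kcal/mol.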